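A: Here is the step as drawn: `CO[C:1](=[O:6])[N-:3][N+:4]#[C:9]c1ccc(C(C)=O)cc1>>CO[c:1]1[o:6][c:9](-c2ccc(C(C)=O)cc2)[n:4][n:3]1`. C9 carries an aryl ring with an acetyl group on it and is triple-bonded to N4, which bears the formal plus charge. N3, joined to N4, bears the formal minus charge and is bonded to C1. C1 carries the methoxy group and the carbonyl oxygen O6.

B: So C1 holds two oxygens. Which of them ends up in the ring, and what kind of step is this?

A: As drawn, from left to right, this step is a ring closure of an N-acyl nitrile imine to a 1,3,4-oxadiazole. The ring closes through the carbonyl oxygen of the alkoxycarbonyl group on nitrogen, not through that group's alkoxy oxygen.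

B: Read the product for me. Which atoms make up the ring?

A: O6 stands between C1 and C9, and N3 and N4 complete the ring. The methoxy group stays on C1. The ring of the drawn product has five atoms, and the formal charges are gone.

B: And the bonds?

A: C9-O6 is the new bond. In the drawn product, C1-O6 drops to a single bond, N4-C9 drops to a double bond and N3-C1 rises to a double bond.

B: Then the questions are these. How high is the saddle point of that closure? From which starting point is it counted? What becomes of the number when the level changes, and when a continuum surrounds the molecule?

A: Barriers are counted from the reactant at its lowest located minimum; unless something else is named they are given in electronic energy, in the gas phase, at ωB97M-V/def2-TZVP//B3LYP-D3(BJ)/def2-SVP. For this closure the calculation finds a barrier in electronic energy above the reactant at its lowest located minimum at ωB97M-V/def2-TZVP//B3LYP-D3(BJ)/def2-SVP in the gas phase that comes to 9.6 kcal/mol.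

B: Is the minimum at the reactant end of the path a starting point of its own?

A: It is, and the count from there brings a barrier in electronic energy above the minimum at the reactant end of the path at ωB97M-V/def2-TZVP//B3LYP-D3(BJ)/def2-SVP in the gas phase that comes to 7.0 kcal/mol.

B: Now keep the geometries and vary the method. What comes out?

A: One set of structures, the saddle point and the minima on both sides as optimised at B3LYP-D3(BJ)/def2-SVP, gives a barrier in electronic energy above the reactant at its lowest located minimum in the gas phase of 11.2 kcal/mol at B3LYP-D3(BJ)/def2-SVP, 11.8 kcal/mol at M06-2X/6-31G(d), 11.4 kcal/mol at ωB97X-D/6-311+G(d,p) and 9.6 kcal/mol at ωB97M-V/def2-TZVP.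

B: And measured against the level of the geometry itself?

A: In electronic energy in the gas phase, the change from B3LYP-D3(BJ)/def2-SVP to M06-2X/6-31G(d)//B3LYP-D3(BJ)/def2-SVP moves the barrier, counted from the reactant at its lowest located minimum, by 0.6 kcal/mol, which counts as about the same. Next to that, in electronic energy in the gas phase, the change from B3LYP-D3(BJ)/def2-SVP to ωB97X-D/6-311+G(d,p)//B3LYP-D3(BJ)/def2-SVP moves the barrier, counted from the reactant at its lowest located minimum, by 0.2 kcal/mol, which counts as about the same.

B: What happens once a continuum is put around the molecule?

A: With one continuum, the barrier, counted from the reactant at its lowest located minimum, rises by 2.0 kcal/mol on the way from the gas phase into a conductor-like polarizable continuum model of acetonitrile, at B3LYP-D3(BJ)/def2-SVP, in electronic energy. With a second, the barrier, counted from the reactant at its lowest located minimum, rises by 2.0 kcal/mol on the way from the gas phase into the SMD (solvation model based on density) continuum model of acetonitrile, at B3LYP-D3(BJ)/def2-SVP, in electronic energy. With a third, the barrier, counted from the reactant at its lowest located minimum, rises by 1.4 kcal/mol on the way from the gas phase into the SMD (solvation model based on density) continuum model of toluene, at B3LYP-D3(BJ)/def2-SVP, in electronic energy.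

B: Where does the step lead, then?

A: The closure has a reaction energy in electronic energy between the minima at the two ends of the path at ωB97M-V/def2-TZVP//B3LYP-D3(BJ)/def2-SVP in the gas phase that comes to -33.6 kcal/mol. The calculation also finds a reaction energy in electronic energy between the minima at the two ends of the path at B3LYP-D3(BJ)/def2-SVP in the gas phase that comes to -24.5 kcal/mol.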